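The forecaster's first thought on seeing the structures would be to pair a four-atom chain with a two-atom partner. The drawing is `COC(OC)[C:10](=[C:9]=[O:8])[C:4](C)=[O:1].C[C:5]#[CH:3]>>COC(OC)[c:10]1[c:9](=[O:8])[cH:3][c:5](C)[o:1][c:4]1C`. As drawn, from left to right, this step is a [4+2] cycloaddition of an alpha-oxoketene with an alkyne to a 4H-pyran-4-one. Partner A is `COC(OC)[C:10](=[C:9]=[O:8])[C:4](C)=[O:1]`, which bears O1, C4, O8, C9 and C10, and partner B is `[CH:3]#[C:5]C`, which bears C3 and C5. In partner A, C9 carries O8 and stands next to C10. C10 bears the dimethoxymethyl group, and C4 bears a methyl group and O1. In partner B, C3 carries the hydrogen and C5 the methyl group. Two bonds form: O1-C5 and C9-C3. The product as drawn holds a six-membered ring.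

The forecaster pictured the chain running through O1, C4, C10 and C9. The forecaster judged C9 the most electrophilic site and C3 the more nucleophilic alkyne terminus. It expected the C9-C3 contact to be short at the transition state and the O1-C5 contact to be much longer. The forecaster reasoned that the methyl group on C5 should help with positive charge building there, and that O1 should be slow to close. The forecaster judged alkynes mediocre reaction partners for this kind of chain, and it reasoned that the cost of joining two molecules should come on top of the electronic barrier. The forecaster reasoned that C9-C3 should be substantially formed while the new ring was still unbuilt, and it concluded that the transition state should be central.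

All of that is expectation. What has to be known now is how close the two ends have come at the saddle point, and the carbon-carbon contact is the first distance to ask about. The optimised structure has C9-C3 at 1.98 Å at the transition state. The forecast of 2.05 Å for C9-C3 was 0.07 Å too long, which counts as a hit. The carbon-oxygen contact comes next, and the same structure has O1-C5 at 2.37 Å. The forecast of 2.55 Å for O1-C5 was 0.18 Å too long. The finished ring has C9-C3 at 1.46 Å at the product end of the path and O1-C5 at 1.36 Å.

How much bond stands behind those distances? The bond orders are of Wiberg's kind, in the IAO basis and the charges are IAO charges, at B3LYP-D3(BJ)/def2-SVP. The two new contacts show C9-C3 with a bond order of 0.39 at the transition state and O1-C5 with a bond order of 0.10. And how much of the way is that? C9-C3 has covered 36% of the way to its product bond order, and O1-C5 has covered 10% of the way to its product bond order. The two forming bonds have made 23% of their change in bond order on average. Now the character of the saddle point as a whole. The blind forecast that the transition state would be central does not hold: the transition state is early. At the transition state, C9-C3 is further along than O1-C5, and the path runs in one stage. The motion across the saddle comes with a single imaginary frequency of 402i cm-1, and of the stretching of the two forming bonds in the imaginary mode, C9-C3 makes up 83%.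

What has happened inside the partners at that point? The chain of partner A shows O1-C4 with a bond order of 1.66 at the transition state, C4-C10 with a bond order of 1.15 and C10-C9 with a bond order of 1.42. The alkyne carbons stand at C5-C3 with a bond order of 2.45.

Which way has charge moved? Partner B has given up 0.22 e of charge at the transition state, and partner A has taken up 0.22 e of charge at the transition state. The frontier orbitals come next: the gap from the HOMO of partner B to the LUMO of partner A at B3LYP-D3(BJ)/def2-SVP, 5.8 eV, is smaller than the gap from the HOMO of partner A to the LUMO of partner B at B3LYP-D3(BJ)/def2-SVP, 8.2 eV.

That leaves the energies, and their convention has to be fixed before any of them is named. Here what follows is free energy (harmonic, 1 M) at ωB97M-V/def2-TZVP on geometries from B3LYP-D3(BJ)/def2-SVP in the gas phase wherever nothing else is named, with each barrier counted from the separated molecules. Where does the step end? The calculation arrives at a reaction energy of -42.4 kcal/mol in free energy (harmonic, 1 M) between the separate, relaxed molecules of the two sides at ωB97M-V/def2-TZVP//B3LYP-D3(BJ)/def2-SVP in the gas phase. What does it cost to reach the saddle point? The answer starts with the reshaping of the two molecules: the electronic distortion energy of partner A at B3LYP-D3(BJ)/def2-SVP in the gas phase, 20.8 kcal/mol, is larger than that of partner B, 7.7 kcal/mol. The 20.8 kcal/mol of electronic energy to distort partner A, the 7.7 kcal/mol of electronic energy to distort partner B and the electronic interaction energy of -14.8 kcal/mol between them add up to the barrier of 13.7 kcal/mol in electronic energy above the separated molecules at B3LYP-D3(BJ)/def2-SVP in the gas phase. One height remains to be asked for, the climb in free energy, and the computed path has a barrier in free energy (harmonic, 1 M) above the separated molecules at ωB97M-V/def2-TZVP//B3LYP-D3(BJ)/def2-SVP in the gas phase that comes to 32.1 kcal/mol. The blind forecast of 31.0 kcal/mol for the barrier in free energy (harmonic, 1 M) above the separated molecules at ωB97M-V/def2-TZVP//B3LYP-D3(BJ)/def2-SVP in the gas phase was 1.1 kcal/mol too low, which counts as a hit.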